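`C[Si](C)(C)[C:7](=[O:8])[CH:1]=[C:2]=[O:10].C[C:3](C(F)(F)F)=[O:4]>>C[Si](C)(C)[C:7]1=[CH:1][C:2](=[O:10])[O:4][C@@:3](C)(C(F)(F)F)[O:8]1`

`Clc1ccc([C:7]([CH:1]=[C:2]=[O:10])=[O:8])cc1.C[C:3](C(F)(F)F)=[O:4]>>C[C@@:3]1(C(F)(F)F)[O:8][C:7](c2ccc(Cl)cc2)=[CH:1][C:2](=[O:10])[O:4]1`

One class holds both reactions shown: taken from left to right as drawn, either one is a [4+2] cycloaddition of an alpha-oxoketene with a carbonyl compound to a 1,3-dioxin-4-one.

One group is swapped between the two drawings: the trimethylsilyl member carries a trimethylsilyl group on C7, and the 4-chlorophenyl member carries a 4-chlorophenyl group there. The left-hand side of each reaction has two separate molecules. One is the alpha-oxoketene, a chain of C7, C1 and C2, with O8 double-bonded to C7 and O10 double-bonded to C2. The other is the carbonyl compound, identical in both members: a ketone whose carbonyl carbon C3, double-bonded to O4, holds a methyl group and a trifluoromethyl group. The right-hand side has one molecule, a six-membered ring that runs C7, C1, C2, O4, C3, O8 and back to C7. Two bonds form, O8-C3 and C2-O4, and they tie the two molecules into that ring. C3-O4 drops to a single bond, O8-C7 drops to a single bond and C1-C2 drops to a single bond, while C7-C1 rises to a double bond. The changed group is bonded directly to C7 on both sides, and C7 is an atom whose bonds change, so the group sits on a reacting atom. In the 4-chlorophenyl member, the chlorine is further off, on the benzene ring carbon opposite the one bonded to C7.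

Which member has the lower, that is the more negative, reaction energy is said only for differences above 1.0 kcal/mol; the same structures, those optimised at B3LYP-D3(BJ)/def2-SVP, are used at both levels; a reaction energy is, for both members, the difference between the separate, relaxed molecules of the two sides, left-hand side subtracted from right-hand side; what is compared throughout is the electronic reaction energy in the gas phase.

At M06-2X/def2-TZVP the trimethylsilyl member shows a reaction energy of -36.9 kcal/mol, the 4-chlorophenyl member one of -32.3 kcal/mol: a difference of 4.6 kcal/mol, and the trimethylsilyl member lies lower.

The reaction energies at ωB97M-V/def2-TZVP are -35.5 kcal/mol (the trimethylsilyl member) and -30.4 kcal/mol (the 4-chlorophenyl member), so that the trimethylsilyl member lies 5.1 kcal/mol lower.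

The difference, the 4-chlorophenyl member's reaction energy less the trimethylsilyl member's, is what a formal exchange would cost or give: the 4-chlorophenyl member's reaction forwards together with the trimethylsilyl member's backwards.

The shifts from M06-2X/def2-TZVP to ωB97M-V/def2-TZVP are +1.4 kcal/mol (the trimethylsilyl member) and +1.9 kcal/mol (the 4-chlorophenyl member); with its sign, the difference is +4.6 kcal/mol before and +5.1 kcal/mol after the change, 0.5 kcal/mol apart.

Within the class (828 counted pairs from 470 reactions), signs aside, the median is 1.9 kcal/mol for a reaction energy's shift and 0.3 kcal/mol for a difference's change, and 0.5 kcal/mol bounds the change in eight pairs out of ten; 571 pairs can be ranked at M06-2X/def2-TZVP, and at ωB97M-V/def2-TZVP the ranking is unchanged in 531, reversed in none and lost, as too close, in 40; the pairs counted for the class include this pair.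

For a pair of the class that was not counted, take the difference at ωB97M-V/def2-TZVP to be its value at M06-2X/def2-TZVP: within 0.5 kcal/mol of that value eight times out of ten; of the 571 ranked pairs the ranking survives in 531; one reaction energy alone shifts by 1.9 kcal/mol in the median, at least double the 0.3 kcal/mol of a difference; the accuracy of either level is not what these counts test.

For this pair the rule is off by 0.5 kcal/mol, a miss within the 0.5 kcal/mol that covers eight pairs in ten; the ranking is the same both times: the trimethylsilyl member lies lower at M06-2X/def2-TZVP and at ωB97M-V/def2-TZVP.

How often such an estimate holds was counted on some computed cases of the class; for further cases it may hold less often.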